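Where does the ring of this molecule come open, and how high is the climb?

Let us take it slowly and begin at the reactant end of the path, where the ring is still closed. The reaction as drawn is `O=[C:2]1[CH:9]=[C:5](C2CC2)[C@H:4]1F>>O=[C:2]=[CH:9]/[C:5](C1CC1)=[CH:4]/F`. Read the left side atom by atom. The ring has four carbons: C2, C9, C5 and C4. C2 carries the carbonyl oxygen. C9 bears one hydrogen and is joined by a double bond to C5. C5 carries the cyclopropyl group, which looks the same on both sides of the arrow. C4 carries the fluorine and one hydrogen, and its bond to C2 closes the ring.

Now read the right side and compare it with the left. The four carbons form an open chain, and C2 and C4 stand at its two ends, so the bond between them is gone. C2-C4 breaks. C2-C9 rises to a double bond, and C2 now holds two double bonds, one to oxygen and one to C9. C5-C4 rises to a double bond. C9-C5 drops to a single bond.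

The step drawn here, read from left to right, is an electrocyclic ring opening of a cyclobutenone to a vinylketene.

That leaves three things open for us. How high is the barrier? Where on the path does the transition state lie? Does the path run in one stage or in several?

Two conventions come ahead of the numbers. Barriers are counted from the minimum at the reactant end of the path; unless something else is named they are given in electronic energy, in the gas phase, at B3LYP-D3(BJ)/def2-SVP. Also, by bond order is meant the Wiberg bond order in the IAO basis.

From here on, keep your eye on C2-C4, the ring bond that has to go. 1% into the stretch of the path in which the bonds change, the electronic energy at B3LYP-D3(BJ)/def2-SVP in the gas phase stands at 6.2 kcal/mol above the minimum at the reactant end of the path; C2-C4 is 1.64 Å long (bond order 0.84).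

Then move on to the top of the climb. Where on the path does it lie? The transition state comes at 58% of the stretch of the path in which the bonds change. Look at the same bond at that spot. 58% into the stretch of the path in which the bonds change, the electronic energy at B3LYP-D3(BJ)/def2-SVP in the gas phase stands at 21.3 kcal/mol above the minimum at the reactant end of the path; C2-C4 is 2.09 Å long (bond order 0.41).

For the height you asked about, the calculation finds a barrier in electronic energy above the minimum at the reactant end of the path at B3LYP-D3(BJ)/def2-SVP in the gas phase that comes to 21.3 kcal/mol. Right beside that comes a barrier in electronic energy above the minimum at the reactant end of the path at ωB97M-V/def2-TZVP//B3LYP-D3(BJ)/def2-SVP in the gas phase that comes to 25.1 kcal/mol.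

How is this saddle point placed between the two ends of the bond changes? Judged by how far the bond changes have come, the transition state is central. And where along the stretch does C2-C4 pass the middle of its change? C2-C4 reaches half of its change at 55% of the stretch of the path in which the bonds change. As for the stages, the path runs in one stage.

One more place on the path is worth a look, on the other side of the transition state. Take the same ring bond once again there. 99% into the stretch of the path in which the bonds change, the electronic energy at B3LYP-D3(BJ)/def2-SVP in the gas phase stands at 8.9 kcal/mol above the minimum at the reactant end of the path; C2-C4 is 2.50 Å long (bond order 0.09). The point at 99% of that stretch is not the path's end: its energy stands 10.2 kcal/mol above the minimum at the product end of the path. The step has a reaction energy in electronic energy between the minima at the two ends of the path at B3LYP-D3(BJ)/def2-SVP in the gas phase that comes to -1.3 kcal/mol.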